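Start with what you can read off the drawing, the groups on and next to the reacting atoms: `CC[C:4](CC(F)(F)F)([CH2:2]C)[S@@:8](C)=[O:9]>>CC/[C:4](CC(F)(F)F)=[CH:2]/C.C[S:8][OH:9]`. As drawn, from left to right, this step is a sulfoxide syn elimination. What sits on C4? You find four groups there: an ethyl group, a second ethyl group whose methylene carbon is C2, a trifluoroethyl group and the sulfur S8, and C4 carries no hydrogen. And on S8? A methyl group and the oxygen O9, drawn with a double bond to sulfur. Next door, C2 bears a methyl group and two hydrogens, and one of those hydrogens is H2. Which bonds change? The C4-S8 bond breaks, the H2-C2 bond breaks, the H2-O9 bond forms, and C2-C4 rises to a double bond. What is new in the products? The alkene `C/[CH:2]=[C:4](/CC)CC(F)(F)F` has its double bond at C2-C4, with C2 now bearing one hydrogen and its methyl group. The second product, `C[S:8][OH:9]`, has the former H2 on O9, and its sulfur S8 is now singly bonded to that oxygen. Geometries from B3LYP-D3(BJ)/def2-SVP; on them electronic energies in the gas phase, barriers from the reactant at its lowest located minimum. From B3LYP-D3(BJ)/def2-SVP to ωB97M-V/def2-TZVP this step's barrier goes from 21.5 kcal/mol to 33.0 kcal/mol: by +11.5 kcal/mol. For that change the class's median is +12.1 kcal/mol over 121 steps computed alike; eight of ten lie between +10.0 kcal/mol and +14.5 kcal/mol; this step lies inside that span. The ωB97M-V/def2-TZVP barrier of a next step computed alike is estimated from its B3LYP-D3(BJ)/def2-SVP barrier by adding the class's median, and 2.4 kcal/mol is the allowance: for eight of ten or more of the counted steps the allowance was enough. With nothing added this step's barriers at B3LYP-D3(BJ)/def2-SVP and at ωB97M-V/def2-TZVP lie 11.5 kcal/mol apart; the sum with the median, 33.6 kcal/mol, is 0.6 kcal/mol off, within the allowance. This step is one of the 121 steps counted.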